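A: For `C[C@@:3]1(N2CCCC2)[CH:4]=[CH:1][CH2:9]1>>C/[C:3](N1CCCC1)=[CH:4]/[CH:1]=[CH2:9]`, how high is the barrier, and how far does it differ from one surrounding to another?

B: Begin with the bonds. C3-C9 breaks. C3-C4 rises to a double bond. C1-C9 rises to a double bond. C4-C1 drops to a single bond. No new bond forms between atoms that were apart in the drawing, so every change lies on bonds that the reactant already has.

Now read the two structures with that list in hand. The reactant, `C[C@@:3]1(N2CCCC2)[CH:4]=[CH:1][CH2:9]1`, is a cyclobutene: a four-membered ring of C3, C4, C1 and C9. C4 and C1 share the ring's double bond, and each carries one hydrogen. C9 is the ring's methylene carbon. C3 is the quaternary carbon of the ring: it carries a methyl group and the nitrogen of a pyrrolidine ring, and its two ring neighbours are C4 and C9. The bond that breaks therefore joins the amino-bearing carbon to the methylene carbon, across the ring from the double bond.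

The product, `[CH2:9]=[CH:1]/[CH:4]=[C:3](/C)N1CCCC1`, is an open chain in which the same four carbons stand in the row C3, C4, C1, C9. It is a diene with a methylene end at C9, and C3 keeps its methyl group and its nitrogen. The four-membered ring is gone, and the five-membered pyrrolidine ring stands unchanged in the product, with no bond of it on the list. One molecule goes in and one comes out, and the two are isomers.

All of these changes belong to one step, so the path from ring to chain crosses one saddle point, and its height is what you asked about.

Each number in a solvent rests on single points at the gas-phase geometries, in electronic energy at B3LYP-D3(BJ)/def2-SVP, and is set against the gas phase; the barrier is counted from the minimum at the reactant end of the path; up to 0.5 kcal/mol counts as about the same. For this ring opening the calculation finds a barrier of 28.5 kcal/mol in the gas phase. With the conductor-like model, acetonitrile lowers the barrier by 0.4 kcal/mol; toluene lowers it by 0.2 kcal/mol: both count as about the same as in the gas phase. With SMD, acetonitrile lowers the barrier by 0.2 kcal/mol; toluene raises it by 0.2 kcal/mol: both count as about the same as in the gas phase. Which of the two continuum models is used, the conductor-like one or SMD, moves the barrier by no more than 0.5 kcal/mol for either solvent. The charges are IAO charges. The labelled atoms are C3, C4, C1 and C9, the carbons of the cyclobutene ring as drawn in the reactant, and at them C3-C9 breaks, C3-C4 and C1-C9 rise to double bonds, and C4-C1 drops to a single bond. The labelled atoms bear 0.17 e more charge, whatever its sign, at the transition state than at the reactant end of the path. Take 100 steps computed alike whose labelled atoms bear over 0.10 e more charge, signs aside, at the transition state: acetonitrile in the conductor-like model lowers the barrier in 64 of them, leaves it about the same in 21 and raises it in 15; this step is among the 21 with about the same barrier; in SMD acetonitrile leaves this step's barrier about the same.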